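Which bonds does the step `CC(=O)[N-:4][N+:2](C)=[CH2:8].C[CH:9]=[CH2:6]>>CC(=O)[N:4]1[N:2](C)[CH2:8][CH2:6][C@H:9]1C` make and lose, and where does it stand in its class? The dipole `[CH2:8]=[N+:2](C)[N-:4]C(C)=O` has an acetyl group on N4, a methyl group on N2 and two hydrogens on C8; the alkene `[CH2:6]=[CH:9]C` has a methyl group and one hydrogen on C9 and two hydrogens on C6. The step drawn here, read from left to right, is a 1,3-dipolar cycloaddition of an azomethine imine to an alkene. In the dipole, N4 carries the formal negative charge and N2 the formal positive charge, and N2 is joined to C8 by a double bond. In the alkene, C6 and C9 share the double bond. The product `CC(=O)[N:4]1[C@H:9](C)[CH2:6][CH2:8][N:2]1C` is one uncharged molecule with a five-membered ring. The ring runs from N4 through N2, C8, C6 and C9 back to N4. Two bonds are new on this side: C8-C6 forms between the two methylene ends, and N4-C9 forms between the acetylated nitrogen and the methyl-bearing alkene carbon. Two double bonds are gone: C8-N2 drops to a single bond, and C6-C9 drops to a single bond. Both formal charges are gone as well. C9 is now a stereocentre, drawn with one configuration, and its neighbours are N4, C6, a methyl group and a hydrogen. One set of geometries, optimised at B3LYP-D3(BJ)/def2-SVP, serves both levels; reaction energies are differences between the separate, relaxed molecules of the two sides; all energies are electronic energies in the gas phase. For this step the calculation gives a reaction energy of -49.0 kcal/mol at B3LYP-D3(BJ)/def2-SVP and of -40.9 kcal/mol at B3LYP-D3(BJ)/def2-TZVP, a shift of +8.1 kcal/mol. For this class (238 counted steps), the median shift is +8.8 kcal/mol, with eight of ten between +8.0 kcal/mol and +10.1 kcal/mol; among those counted, this step lies inside that span. Given a further step of the class, the class's rule gives its reaction energy at B3LYP-D3(BJ)/def2-TZVP as the one at B3LYP-D3(BJ)/def2-SVP plus 8.8 kcal/mol, give or take 1.3 kcal/mol, as far as that span reaches from the median; it is the shift's spread that the margin measures: how near either level comes to the true value is another matter. Worked on this step, -49.0 kcal/mol plus 8.8 kcal/mol makes -40.2 kcal/mol; the calculation at B3LYP-D3(BJ)/def2-TZVP has -40.9 kcal/mol; the difference, 0.7 kcal/mol, is inside the margin.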